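`FC(F)(F)[C:7]#[N+:8][O-:3].CC/[CH:9]=[N:6]/C`

What does one group on C7 do to the barrier of this ring closure? Two reactions answer it, and they differ in that group alone. The trifluoromethyl member runs as `FC(F)(F)[C:7]#[N+:8][O-:3].CC/[CH:9]=[N:6]/C>>CC[C@H:9]1[O:3][N:8]=[C:7](C(F)(F)F)[N:6]1C`. The vinyl member runs as `C=C[C:7]#[N+:8][O-:3].CC/[CH:9]=[N:6]/C>>C=C[C:7]1=[N:8][O:3][C@@H:9](CC)[N:6]1C`.

Where does the change sit? The partner `CC/[CH:9]=[N:6]/C` is the same in both. Its atoms C9 and N6 meet the three-atom chain C7, N8, O3 of the other molecule. Two bonds form, C7-N6 and O3-C9, while N6-C9 drops to a single bond and C7-N8 drops from a triple to a double bond. The product ring holds five atoms: C7, N8, O3, C9 and N6. The varied group hangs on C7, outside that ring, on an atom that gains a bond. Nothing stands between the group and the reacting atoms.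

That leaves two open questions. Does the barrier change, and in which direction? How do the two transition states compare at C7 and N6?

The barrier comes first. For the energies, the setting, unless another is named: electronic energy, ωB97M-V/def2-TZVP//B3LYP-D3(BJ)/def2-SVP, the gas phase, with a barrier measured from the separated molecules. On that footing, the calculation finds that going from the vinyl member to the trifluoromethyl member lowers the barrier in electronic energy above the separated molecules at ωB97M-V/def2-TZVP//B3LYP-D3(BJ)/def2-SVP in the gas phase by 2.0 kcal/mol, from 9.5 kcal/mol to 7.5 kcal/mol. And at the level used for the geometries? There, the computed result is that the barrier in electronic energy above the separated molecules at B3LYP-D3(BJ)/def2-SVP in the gas phase for the trifluoromethyl member, 3.0 kcal/mol, is lower than that for the vinyl member, 5.6 kcal/mol.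

Now the transition states, where bond orders and charges enter: the charges are IAO charges and the bond orders are of Wiberg's kind, in the IAO basis, at B3LYP-D3(BJ)/def2-SVP. Where on the path do they stand? In the calculation, the transition state is early in both members.

The group stands on C7. The bond to ask about next is C7-N6, and beside it O3-C9. Which of them has come further in the trifluoromethyl member? In the optimised structure, at the transition state of the trifluoromethyl member, O3-C9 is less advanced than C7-N6.

How evenly do the two new bonds change in each member? Computed side by side, the synchronicity at the transition state of the trifluoromethyl member, 0.30, is smaller than that at the transition state of the vinyl member, 0.68. Beside this, the two members are about the same in the mean share of their change in bond order that the two forming bonds have made, the charge on O3 and the charge on C9, all at the transition state.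

What charge sits on the two atoms of C7-N6? The charge on C7 at the transition state of the vinyl member, 0.08 e, is more positive than that at the transition state of the trifluoromethyl member, -0.03 e, and the charge on N6 at the transition state of the trifluoromethyl member, -0.16 e, is more positive than that at the transition state of the vinyl member, -0.23 e.

Where does each step end? For the finished rings, the reaction energy in electronic energy between the separate, relaxed molecules of the two sides at ωB97M-V/def2-TZVP//B3LYP-D3(BJ)/def2-SVP in the gas phase for the vinyl member, -44.9 kcal/mol, is higher than that for the trifluoromethyl member, -51.0 kcal/mol.

And the charge on N6 beside the barrier?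

In this pair the lower barrier in electronic energy above the separated molecules at ωB97M-V/def2-TZVP//B3LYP-D3(BJ)/def2-SVP in the gas phase goes with the less negative charge on N6 at the transition state.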